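`CS[c:2]1o[cH:1][cH:9][cH:4]1.CC(=O)OC[CH:5]=[O:3]`

The bonds to be made are C1-C5 and C2-O3, in the step `CS[c:2]1o[cH:1][cH:9][cH:4]1.CC(=O)OC[CH:5]=[O:3]>>CS[C@:2]12O[C@H:1]([CH:9]=[CH:4]1)[C@H:5](COC(C)=O)[O:3]2`.

The step drawn here, read from left to right, is a hetero-Diels-Alder reaction of a diene with a heterodienophile.

Read from the drawing, the diene is the five-membered ring of `CS[c:2]1[cH:4][cH:9][cH:1]o1`: C1 and C2 are its two carbons bonded to the ring oxygen, C2 carries the methylsulfanyl group, and C9 and C4 are the inner carbons. The heterodienophile is the aldehyde group of `CC(=O)OC[CH:5]=[O:3]`, with C5 as its carbon and O3 as its oxygen, and an acetoxymethyl group stands on C5. No atom pair comes apart in the drawing. What changes beyond the new bonds is the pattern of double bonds: C5-O3 drops to a single bond, C1-C9 drops to a single bond, C4-C2 drops to a single bond, and C9-C4 rises to a double bond. In the product `CS[C@@:2]12[CH:4]=[CH:9][C@@H:1](O1)[C@H:5](COC(C)=O)[O:3]2` the ring oxygen still bridges C1 and C2, and C2 now bears sulfur and two oxygens.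

The saddle point and the minima on both sides were optimised at B3LYP-D3(BJ)/def2-SVP. At the saddle point the reacting atoms form a ring of six atoms, and the arrangement is endo, with the acetoxymethyl group as the reference group. Every other level in this discussion is a single point on that one set of geometries.

What remains open concerns this one saddle point. How far does its barrier differ from level to level, and in which direction? What does the barrier come to at each level? Does the reaction energy keep its sign from one level to the next?

Unless the sentence names something else, read every energy as electronic energy at B3LYP-D3(BJ)/def2-SVP in the gas phase and every barrier as measured from the separated molecules.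

Three single points stand beside the geometry's own level. With B3LYP-D3(BJ)/def2-SVP as the reference, B3LYP-D3(BJ)/def2-TZVP//B3LYP-D3(BJ)/def2-SVP gives a barrier, counted from the separated molecules, that is 4.5 kcal/mol higher, in electronic energy in the gas phase. Two further single points remain. For the first of the two, with B3LYP-D3(BJ)/def2-SVP as the reference, M06-2X/6-31G(d)//B3LYP-D3(BJ)/def2-SVP moves the barrier, counted from the separated molecules, by no more than 1.0 kcal/mol, in electronic energy in the gas phase: the two values count as about the same. For the second, with B3LYP-D3(BJ)/def2-SVP as the reference, M06-2X/6-311+G(d,p)//B3LYP-D3(BJ)/def2-SVP gives a barrier, counted from the separated molecules, that is 3.3 kcal/mol higher, in electronic energy in the gas phase.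

Now the barriers themselves, in the same order. The geometry's own level gives a barrier of 14.4 kcal/mol above the separated molecules, in electronic energy at B3LYP-D3(BJ)/def2-SVP in the gas phase. The next single point yields a barrier of 18.9 kcal/mol above the separated molecules, in electronic energy at B3LYP-D3(BJ)/def2-TZVP//B3LYP-D3(BJ)/def2-SVP in the gas phase. Then comes a barrier of 15.4 kcal/mol above the separated molecules, in electronic energy at M06-2X/6-31G(d)//B3LYP-D3(BJ)/def2-SVP in the gas phase. The series closes with a barrier of 17.7 kcal/mol above the separated molecules, in electronic energy at M06-2X/6-311+G(d,p)//B3LYP-D3(BJ)/def2-SVP in the gas phase.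

The two sides of the step can be set against each other in the same way. The geometry's own level gives a 2.0 kcal/mol reaction energy between the separate, relaxed molecules of the two sides, in electronic energy at B3LYP-D3(BJ)/def2-SVP in the gas phase. The calculation continues with a 7.7 kcal/mol reaction energy between the separate, relaxed molecules of the two sides, in electronic energy at B3LYP-D3(BJ)/def2-TZVP//B3LYP-D3(BJ)/def2-SVP in the gas phase. Then comes a -5.6 kcal/mol reaction energy between the separate, relaxed molecules of the two sides, in electronic energy at M06-2X/6-31G(d)//B3LYP-D3(BJ)/def2-SVP in the gas phase. The remaining single point yields a -1.6 kcal/mol reaction energy between the separate, relaxed molecules of the two sides, in electronic energy at M06-2X/6-311+G(d,p)//B3LYP-D3(BJ)/def2-SVP in the gas phase.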